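`c1(c2n(c(=O)n(-c3cccc4c3cccc4)[n:2]n2)cn1)C(=O)N.c1c(ccc(F)c1)[CH2:6][Br:1]`

A: The bonds at stake are N2-C6 and C6-Br1: `c1(c2n(c(=O)n(-c3cccc4c3cccc4)[n:2]n2)cn1)C(=O)N.c1c(ccc(F)c1)[CH2:6][Br:1]>>[n+:2]1([CH2:6]c2ccc(cc2)F)n(c(=O)n2c(c(nc2)C(=O)N)n1)-c1c2c(cccc2)ccc1.[Br-:1]`. N2-C6 forms and C6-Br1 breaks.

B: Which atoms are these in the drawing?

A: N2 is a ring nitrogen of the substrate, bonded to two other nitrogens, one of which bears the naphthyl group. C6 is the methylene carbon of the fluorobenzyl bromide, bonded to Br1. In the product N2 carries a formal positive charge and Br1 stands alone as bromide. The step is a halide displacement at carbon by the ring nitrogen of a pyridine-type heteroarene.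

B: How high is the barrier of this step? Which kind of energy is meant, and from what is it counted?

A: For now, barriers count from the isolated molecules, as gas-phase electronic energy, unless said otherwise. The origin of the energies and geometries is OrbMol v2, a neural network potential.

B: Then what is the figure?

A: The computation finds a 33.7 kcal/mol barrier above the separate molecules, in electronic energy. The barrier rests on one initial conformer.

B: What happens to it in free energy, and what does the treatment of low modes after Grimme do there?

A: That treatment places each vibration's entropy between that of a harmonic oscillator and that of a free rotor, the closer to the rotor the softer the vibration, and leaves zero-point energy and enthalpy harmonic.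

B: And the number?

A: The barrier from the separate molecules climbs by 14.8 kcal/mol when free energy (low modes after Grimme, at 298 K and 1 atm) is used instead of electronic energy. The free-energy figure stands at a 48.5 kcal/mol barrier above the separated molecules, in free energy.

B: Is there a second place to count from, for the two partners?

A: Yes, and there the saddle point lies at a 44.4 kcal/mol barrier above the two partners' complex, in electronic energy. The electronic barrier is 10.7 kcal/mol higher from the partners' complex than from the isolated molecules.

B: And in free energy, from that second place?

A: There the calculation finds a 44.3 kcal/mol barrier above the complex of both partners, in free energy. The potential imitates ωB97M-V in def2-TZVPD.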